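A: The reaction as drawn is `COC(=O)[C:6]1=[C:4](C(C)=O)[N:5](C)[C:3](=[O:1])[C:7]1=[O:2]>>COC(=O)[C:6](/[C:4](C(C)=O)=[N:5]/C)=[C:7]=[O:2].[C-:3]#[O+:1]`. Two bonds break, N5-C3 and C3-C7, and no bond forms between atoms that were apart.

B: What do those two cuts do to the ring?

A: The reactant has a ring of five atoms: N5, C3, C7, C6 and C4. C3 is an amide carbonyl carbon bonded to both N5 and C7, and C7 is a ketone carbonyl carbon. Cutting N5-C3 and C3-C7 therefore removes C3 from the ring with its oxygen O1 attached, and an open chain of N5, C4, C6 and C7 remains.

B: In what form does C3 leave?

A: As carbon monoxide. C3-O1 rises to a triple bond, and the drawing gives C3 a negative and O1 a positive formal charge.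

B: That leaves N5 and C7 each short of a bond. Where do they make it up?

A: Inside the chain. N5-C4 rises to a double bond, and N5, with its methyl group, is now the nitrogen of an imine. C7-C6 rises to a double bond as well.

B: But C6 and C4 share a double bond in the ring.

A: They do, and C6-C4 drops to a single bond. C7 then carries double bonds to C6 and O2 alone, and the chain ends in a ketene.

B: What about the substituents? Does any hydrogen move?

A: The methyl ester group stands on C6 and the acetyl group on C4 on both sides of the arrow. Every hydrogen belongs to a methyl group throughout. One molecule goes in and two come out.

B: What does it take to reach the saddle point from the ring?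

A: No structure was relaxed in a solvent: each number there rests on single points at the gas-phase geometries and is set against the gas phase; energies are electronic, at B3LYP-D3(BJ)/def2-SVP, the barrier counted from the minimum at the reactant end of the path; 0.5 kcal/mol or less counts as about the same. The calculation finds a barrier of 43.5 kcal/mol in the gas phase for this step.

B: Acetonitrile raises the barrier by 4.8 kcal/mol in the conductor-like model and raises it by 6.5 kcal/mol in SMD.

A: Toluene raises the barrier by 2.6 kcal/mol in the conductor-like model and raises it by 4.1 kcal/mol in SMD.

B: Acetonitrile leaves the barrier 2.2 kcal/mol above where toluene leaves it, both in the conductor-like model.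

A: By charge is meant the IAO charge.

B: The labelled atoms are the ring atoms N5, C3, C7, C6 and C4 of the reactant as drawn, with O1 on C3 and O2 on C7, and at them N5-C3 and C3-C7 break, N5-C4 and C7-C6 rise to double bonds, C3-O1 rises to a triple bond and C6-C4 drops to a single bond.

A: At the transition state the labelled atoms bear 0.15 e less charge, signs aside, than at the reactant end of the path. In every 100 steps computed alike whose labelled atoms bear over 0.10 e less charge, signs aside, at the transition state, acetonitrile in the conductor-like model lowers the barrier in 31, raises it in 33 and leaves it about the same in 36: this step belongs to the 33 with the higher barrier; in SMD acetonitrile raises this step's barrier.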